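The bonds to be made and broken are read off the labels of the reaction as drawn, `C[NH:7][C:9](=O)[CH:1](N)O>>N[CH2:1]O.C[N:7]=[C:9]=O`: C1-H7 forms, N7-H7 and C1-C9 break, and N7-C9 rises to a double bond. A class means here the same pattern of bonds that form, break or change their order, between the same elements; its members are steps of two public data sets, computed anew. The reactant `C[NH:7][C:9](=O)[CH:1](N)O` is a secondary amide with a substituted carbon on its acyl side. N7 bears a methyl group, the hydrogen H7 and the carbonyl carbon C9. C9 carries the carbonyl oxygen and is joined to C1. C1 is a saturated carbon with four different substituents: C9, an amino group, a hydroxy group and one hydrogen atom. The drawn structure specifies no configuration at C1. N7 and C1 are both bonded to C9, so H7 passes between two atoms that share a neighbour. The amino group, the hydroxy group, the methyl group and the carbonyl oxygen stay as drawn, and none of their bonds stands among those that change. Every species carries no formal charge. One reactant molecule gives two product molecules in the same step, and at the saddle point the reacting atoms C1, H7, N7 and C9 form a ring of four atoms. The two products are aminomethanol, `N[CH2:1]O`, in which C1 now bears the former H7 as a second hydrogen atom beside its amino and hydroxy groups, and methyl isocyanate, `C[N:7]=[C:9]=O`, in which C9 bears double bonds to N7 and to oxygen. Barriers from the minimum at the reactant end of the path, in electronic energy, in the gas phase, on geometries optimised at B3LYP-D3(BJ)/def2-SVP. This step's barrier reads 93.7 kcal/mol at B3LYP/def2-SVP and 94.1 kcal/mol at B3LYP-D3(BJ)/def2-SVP, a move by +0.4 kcal/mol. That move has a median of 0.0 kcal/mol in its class (175 steps computed alike) and runs from -0.5 kcal/mol to +0.6 kcal/mol in eight of ten: this step lies inside that span. A small median move, 0.0 kcal/mol: what counts on a next step of this class computed alike is the allowance, 0.6 kcal/mol around the barrier at B3LYP/def2-SVP with the median added: it held in eight of ten or more of these steps. For this step too the sum came within the allowance: 93.7 kcal/mol, 0.4 kcal/mol from its barrier at B3LYP-D3(BJ)/def2-SVP; without the median added the miss is 0.4 kcal/mol; this step is one of the 175 steps counted.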